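What could the forecaster see, and what was hidden? It saw the drawn reaction, `[O:3]=[C:2]1[CH2:5][C@H:1]2[NH:7][C@@H:8]12>>[H]/[N:7]=[CH:8]\[CH:1]=[CH2:5].[O+:3]#[C-:2]`, the list of bonds that change, and the method and medium. It saw no length, no bond order and no energy.

The drawing itself says this much. In the reactant `[O:3]=[C:2]1[CH2:5][C@H:1]2[NH:7][C@@H:8]12` a four-membered ring of C2, C5, C1 and C8 shares the edge between C1 and C8 with a three-membered ring that holds N7. C2 carries the carbonyl oxygen O3. Three bonds break: C2-C5, C2-C8 and C1-N7. On the product side C2 and O3 stand as `[C-]#[O+]`, beside the chain `[H]/[N:7]=[CH:8]\[CH:1]=[CH2:5]`, in which C5-C1 rises to a double bond and N7-C8 rises to a double bond.

How high did the forecaster think the barrier would be? The forecaster reasoned that opening two small rings and making carbon monoxide should release energy. It reasoned that breaking three bonds in one motion should cost energy before the new double bonds develop. The forecaster thought that the lone pair on N7 would help as C2-C8 weakens, and it expected the developing centre at C1 to gain from the growing conjugation. Which bond would be stretched most? The forecaster expected C2-C5 to be the most advanced of the breaking bonds. It thought that C1-N7 would be stretched less. Where would the saddle point sit? The forecaster judged that a geometry between reactant and product should count as central.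

What has to be known before any number is trusted? Whose it is, and how it was obtained.

The data set of Grambow, Pattanaik and Green gives the saddle point and the energies at ωB97X-D3/def2-TZVP: electronic energies with zero-point energy in the gas phase, each side as the set optimised it, the molecules of a side together as one complex. Ours, at B3LYP-D3(BJ)/def2-SVP on the set's geometries, are the bond orders (Wiberg, IAO basis), the IAO charges and any energy named at that level. The set checked that the motion of the imaginary mode fits the bonds that change, and it reports no path followed down from the saddle point.

What are the three bonds like where nothing has changed? The calculation gives C2-C5 at 1.55 Å in the reactant, C1-N7 at 1.43 Å and C2-C8 at 1.50 Å. And at the saddle point? There it gives C2-C5 at 1.96 Å and C1-N7 at 2.15 Å and C2-C8 at 1.72 Å at the transition state. The mode that belongs to this point shows a single imaginary frequency of 874i cm-1.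

Lengths of different kinds of bond are hard to set against each other. What do the bond orders say? On the aziridine bond and the second carbonyl bond: the bond order of C1-N7 at the transition state, 0.44, is smaller than that of C2-C8, 0.69. Counted as shares, C1-N7 has made 59% of its change in bond order at the transition state, and C2-C8 has made 29% of its change in bond order. On these two bonds: at the transition state, C1-N7 is further along than C2-C8. For the remaining bond, C2-C5 has made 47% of its change in bond order at the transition state. The forecast that C2-C5 would be the most advanced, with C1-N7 stretched less, does not hold: C1-N7 is further along and more stretched. Over all three, on average the three breaking bonds stand at 45% of their change in bond order. The bonds that gain order are visible as well: the calculation gives a C5-C1 bond order of 1.39 and an N7-C8 bond order of 1.28.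

How high is the saddle point? The calculation gives a 73.6 kcal/mol barrier above the reactant. What does the whole step yield? It gives a reaction energy of -10.6 kcal/mol. And the way back? It gives a reverse barrier above the products' complex that comes to 84.2 kcal/mol.

Now the forecast, item by item. On the position of the saddle point: the blind forecast that the transition state would be central holds: the transition state is central. On the methylene bond: the blind forecast of 2.15 Å for C2-C5 at the transition state is 0.19 Å longer than the calculated value. On the bond to nitrogen: the forecast of 1.95 Å for C1-N7 is 0.20 Å shorter than the calculated value. On the height: the blind forecast of 32.0 kcal/mol for the barrier lies 41.6 kcal/mol under the calculated value.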